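`[CH:8]#[N+:5][NH-:4].CC(=O)N(C)[C:1](C)=[CH2:6]`

Look for C8-C1, N4-C6, C8-N5 and C1-C6 in the reaction as drawn: `[CH:8]#[N+:5][NH-:4].CC(=O)N(C)[C:1](C)=[CH2:6]>>CC(=O)N(C)[C@:1]1(C)[CH:8]=[N:5][NH:4][CH2:6]1`. The step drawn here, read from left to right, is a 1,3-dipolar cycloaddition of a nitrile imine to an alkene.

What do you have on the left? One molecule, `[CH:8]#[N+:5][NH-:4]`, is the nitrile imine, a chain of three heavy atoms: C8, N5 and N4. C8 carries one hydrogen and is joined to N5 by a triple bond. N5 carries a formal positive charge, and N4 carries one hydrogen and a formal negative charge. What sits at the ends of this chain beyond those two hydrogens? Nothing.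

The other molecule, `[CH2:6]=[C:1](C)N(C)C(C)=O`, is the alkene, and its double bond joins C1 and C6. What sits on C6? Two hydrogens. And on C1? A methyl group and an amide nitrogen, and that nitrogen bears a methyl group and an acetyl group of its own.

Now the bonds. Which atoms have to meet? C8 of the nitrile imine meets C1 of the alkene, and the new bond C8-C1 forms. N4 meets C6, and the new bond N4-C6 forms. So two bonds form, and as drawn none breaks outright. C1-C6 drops to a single bond. C8-N5 is drawn as a triple bond on the left and as a double bond on the right. And N5-N4? You see it drawn as a single bond on both sides of the arrow.

What is new in the product, `CC(=O)N(C)[C@:1]1(C)[CH:8]=[N:5][NH:4][CH2:6]1`? You get a ring of five atoms, C1, C8, N5, N4 and C6, and both formal charges are gone. C8 and N4 each still carry their hydrogen, C6 is a methylene group of the ring, and C1 now has four different neighbours, drawn with one defined configuration.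

Both barriers count from the separated molecules, at B3LYP-D3(BJ)/def2-SVP, with geometries and harmonic frequencies of that level, as ideal gases at 298.15 K and 1 atm each; in this class two molecules meet at the saddle point. A Gibbs free energy of activation adds to the electronic barrier the changes in zero-point energy, thermal enthalpy and, times minus the temperature, entropy. This reaction's barrier: 9.5 kcal/mol in electronic energy, 23.9 kcal/mol in free energy; the correction is +14.4 kcal/mol. The entropy term alone comes to +13.6 kcal/mol: at the saddle point two molecules move as one unit, and free motion has turned into vibration. Four in five of 176 counted reactions of the class show a correction from +12.5 kcal/mol to +14.3 kcal/mol, median +13.2 kcal/mol; here it lies over that range. Among these reactions a correction of +13.2 kcal/mol brought the electronic barrier to the one in free energy, within a margin of 1.1 kcal/mol, in at least four cases in five. 9.5 kcal/mol plus 13.2 kcal/mol makes 22.7 kcal/mol; computed: 23.9 kcal/mol; the gap, 1.2 kcal/mol, lies outside the margin.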